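I start with the ring of six reacting atoms in which the bonds change, and I write the step out: `C/[CH:9]=[CH:6]/[CH:2]=[CH2:7].c1cc(C[CH:1]=[O:8])co1>>C[C@H:9]1[CH:6]=[CH:2][CH2:7][O:8][C@H:1]1Cc1ccoc1`. I walk round it. C9, C6, C2 and C7 are the four-carbon chain of `[CH2:7]=[CH:2]/[CH:6]=[CH:9]/C`, with a methyl group on C9. C1 and O8 are the carbon and oxygen of the aldehyde group in `[O:8]=[CH:1]Cc1ccoc1`, and C1 carries a methylene group that joins it to a furan ring. C9 must bond to C1. C7 must bond to O8. Two bonds form, C9-C1 and C7-O8. C6-C2 rises to a double bond. C9-C6 drops to a single bond, C2-C7 drops to a single bond, and C1-O8 drops to a single bond. The product is a six-membered ring of five carbons and one oxygen. As drawn, from left to right, this step is a hetero-Diels-Alder reaction of a diene with a heterodienophile. In the calculation the saddle point is endo.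

Now I list what is open. How high does the saddle point stand above the two molecules? What becomes of that number when the level changes on the same geometries? Where does the step end in energy?

I commit to one convention: here the level is ωB97M-V/def2-TZVP//B3LYP-D3(BJ)/def2-SVP in the gas phase, energies are told in electronic energy and a barrier is measured from the separated molecules, save where something else is named. On that footing, the climb comes out as a barrier that comes to 25.4 kcal/mol in electronic energy above the separated molecules at ωB97M-V/def2-TZVP//B3LYP-D3(BJ)/def2-SVP in the gas phase. That is one number for one saddle point. I keep the structures and change the level. On the geometries optimised at B3LYP-D3(BJ)/def2-SVP, the saddle point's and those of the minima on both sides, the barrier in electronic energy above the separated molecules in the gas phase comes to 19.7 kcal/mol at B3LYP-D3(BJ)/def2-SVP, 21.5 kcal/mol at M06-2X/6-31G(d), 18.0 kcal/mol at PBE0-D3(BJ)/def2-SVP and 25.4 kcal/mol at ωB97M-V/def2-TZVP. Now I set each level against the one that made the geometry. With B3LYP-D3(BJ)/def2-SVP as the reference, M06-2X/6-31G(d)//B3LYP-D3(BJ)/def2-SVP gives a barrier, counted from the separated molecules, that is 1.8 kcal/mol higher, in electronic energy in the gas phase. I move on to the next one. With B3LYP-D3(BJ)/def2-SVP as the reference, PBE0-D3(BJ)/def2-SVP//B3LYP-D3(BJ)/def2-SVP gives a barrier, counted from the separated molecules, that is 1.7 kcal/mol lower, in electronic energy in the gas phase.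

That leaves the end of the path, the minimum on the product side. The step has a reaction energy that comes to -15.3 kcal/mol in electronic energy between the minima at the two ends of the path at B3LYP-D3(BJ)/def2-SVP in the gas phase. It shows a reaction energy that comes to -17.6 kcal/mol in electronic energy between the minima at the two ends of the path at ωB97M-V/def2-TZVP//B3LYP-D3(BJ)/def2-SVP in the gas phase.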